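Question: in `COc1ccc([SiH2:8][CH2:9]/[CH:7]=[CH:5]/C)cc1>>COc1ccc([SiH2:8][C@H:5](C)[CH:7]=[CH2:9])cc1`, which bonds between the labelled atoms are made and broken, and what barrier does the calculation give for this step?

As drawn, from left to right, this step is a 1,3-silyl shift of an allylsilane.

The bond to be made is Si8-C5, and the bond to be broken is Si8-C9. Two further bonds change their order in the carbon chain between these atoms: C9-C7 rises to a double bond, and C7-C5 drops to a single bond.

The reactant is a silane built around one silicon atom, Si8. This atom carries two hydrogens, a para-methoxyphenyl group and a butenyl chain, and the chain is bound to silicon through its methylene end, C9. C9 bears two hydrogens and is a saturated carbon, linked to Si8 and to C7. C7 bears one hydrogen and is joined to C5 by a double bond, drawn trans. C5 bears one hydrogen and a methyl group. C9, C7 and C5 therefore form the allyl unit of the molecule, with silicon on C9 and the methyl group on C5.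

The methoxy group stands on the benzene ring, para to silicon. The ring, the methoxy group and the two hydrogens on silicon have no bond on the list of changes.

Reactant and product are isomers. New in the product are the bond from silicon to C5 and the double bond between C7 and C9, which gives a terminal vinyl group. C5 now bears silicon, methyl, hydrogen and the vinyl group, and it is a stereocentre, drawn with one defined configuration.

Counted from the reactant at its lowest located minimum; in this class one molecule passes through the saddle point; all at B3LYP-D3(BJ)/def2-SVP in the gas phase, the geometries and harmonic frequencies too.

Added here is the change in zero-point energy, the energy that a molecule's vibrations keep even at absolute zero.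

A correction of -0.9 kcal/mol leads from 48.5 kcal/mol in electronic energy to 47.6 kcal/mol with zero-point energy.

In the 145 reactions counted for this class the median correction is -1.1 kcal/mol, four in five from -1.3 kcal/mol to -0.9 kcal/mol.

What to try on a further reaction of the class: take off 1.1 kcal/mol, allow a margin of 0.2 kcal/mol; at least four cases in five stayed inside that.

For this reaction the median correction gives 47.4 kcal/mol, the computed barrier 47.6 kcal/mol: a gap of 0.2 kcal/mol, inside the margin.

How often such an estimate holds was counted on some computed cases of the class; for further cases it may hold less often.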